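Which groups sit on the reacting atoms in `C[N:1]=[C:5]=Nc1ccco1.[O:4]=[CH:2][OH:7]>>C[NH:1]/[C:5](=N/c1ccco1)[O:4][CH:2]=[O:7]`?

The step drawn here, read from left to right, is an addition of a carboxylic acid to a carbodiimide over a ring of six, giving the O-acylisourea.

What is each molecule? The carbodiimide `C[N:1]=[C:5]=Nc1ccco1` has C5 as its central carbon, double-bonded to N1 and to a second nitrogen. N1 carries a methyl group. The second nitrogen carries a furyl group, joined through the ring carbon next to the ring oxygen. That group is a ring of five atoms, four carbons and one oxygen. The acid `[O:4]=[CH:2][OH:7]` is formic acid: C2 bears one hydrogen, the carbonyl oxygen O4 and the hydroxyl oxygen O7, and O7 holds H7.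

Which bonds change? C5-O4 forms, joining the carbonyl oxygen of the acid to the central carbon of the carbodiimide. H7 passes from O7 to N1: O7-H7 breaks and N1-H7 forms. N1-C5 drops to a single bond, and O4-C2 drops to a single bond.

What becomes of the acid's carbon? C2-O7 rises to a double bond, which makes O7 the carbonyl oxygen of a formate group, and that group stands on C5 through O4 in the product `C[NH:1]/[C:5](=N/c1ccco1)[O:4][CH:2]=[O:7]`.

One level serves throughout, B3LYP-D3(BJ)/def2-SVP, and the energies are electronic; the zero of every barrier is the separated molecules; every structure stays as optimised in the gas phase; a solvent model changes the energy alone.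

In a conductor-like polarizable continuum model of acetonitrile this step's barrier is 6.7 kcal/mol; in the SMD (solvation model based on density) continuum model of acetonitrile it is 7.8 kcal/mol, and the shift is +1.1 kcal/mol.

With 69 steps of this class counted, the shift of the barrier has +0.8 kcal/mol as its median and +0.5 kcal/mol to +1.2 kcal/mol as the span of eight in ten; this step is not one of the counted; it lies within that span.

For a further step that belongs to this class, to get the barrier in the SMD model of acetonitrile, add 0.8 kcal/mol to the one in the conductor-like model of acetonitrile, the margin being 0.4 kcal/mol (so far does the span reach from its median); the margin tells how well the one model's barrier can stand in for the other's, nothing on either model's accuracy.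

Carried out on this step, the rule gives 6.7 kcal/mol plus 0.8 kcal/mol, that is 7.5 kcal/mol, beside 7.8 kcal/mol computed in the SMD model of acetonitrile, a distance of 0.3 kcal/mol, inside the margin; without the 0.8 kcal/mol of the rule the gap is 1.1 kcal/mol. On the same geometries the more reliable ωB97M-V/def2-TZVP puts this step's gas-phase barrier 6.2 kcal/mol higher than B3LYP-D3(BJ)/def2-SVP does.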